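Begin at the reactant end of the path, with the reaction as drawn: `N#Cc1ccc(/[CH:1]=[CH:9]/[CH2:4][Si:5](F)(F)F)cc1>>N#Cc1ccc([C@@H:1]([CH:9]=[CH2:4])[Si:5](F)(F)F)cc1`.

In the reactant, Si5 carries three fluorine atoms and is bonded to the methylene carbon C4. C4 is bonded to C9, and C9 is joined by a double bond to C1. C1 bears a benzene ring with a cyano group in the para position. No atom carries a formal charge.

On the right of the arrow, Si5 is bonded to C1, and a double bond joins C9 to the methylene end C4. C1 and C4 are both bonded to C9, so Si5 passes from one end of a three-carbon chain to the other. Si5-C1 forms and Si5-C4 breaks. C4-C9 rises to a double bond, and C9-C1 drops to a single bond. The ring, the cyano group and the three fluorine atoms keep their bonds on both sides of the arrow, and Si5 has four neighbours on each side. C1 is a stereocentre in the drawn product.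

As drawn, from left to right, this step is a 1,3-silyl shift of an allylsilane.

For the path itself, the level is B3LYP-D3(BJ)/def2-SVP in the gas phase and the energies are given in electronic energy, unless something else is named; a barrier is counted from the minimum at the reactant end of the path. The bond orders are of Wiberg's kind, in the IAO basis.

How far does Si5 stand from C1 and from C4 on the way up? 26% into the stretch of the path in which the bonds change, the electronic energy at B3LYP-D3(BJ)/def2-SVP in the gas phase stands at 35.8 kcal/mol above the minimum at the reactant end of the path; Si5-C1 is 2.48 Å long (bond order 0.12), Si5-C4 is 1.95 Å long (0.64).

Along the path the bonds change in one stage.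

Where does the transition state lie? The transition state comes at 53% of the stretch of the path in which the bonds change.

What are the lengths of Si5-C1 and Si5-C4 at that place? 53% into the stretch of the path in which the bonds change, the electronic energy at B3LYP-D3(BJ)/def2-SVP in the gas phase stands at 46.8 kcal/mol above the minimum at the reactant end of the path; Si5-C1 is 2.19 Å long (bond order 0.32), Si5-C4 is 2.23 Å long (0.30).

How far have these two bonds changed there in bond order? At the transition state the two forming and breaking bonds stand, on average, at 53% of their change in bond order; under 40% counts as early and over 60% as late, so it is central; the per cent of the stretch measures something else, the place on the way.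

How high does that point stand? The calculation finds a barrier above the minimum at the reactant end of the path, in electronic energy at B3LYP-D3(BJ)/def2-SVP in the gas phase that comes to 46.8 kcal/mol. Beside it stands a barrier above the minimum at the reactant end of the path, in electronic energy at ωB97M-V/def2-TZVP//B3LYP-D3(BJ)/def2-SVP in the gas phase that comes to 47.0 kcal/mol.

And on the way down, what has become of Si5-C1 and Si5-C4? 98% into the stretch of the path in which the bonds change, the electronic energy at B3LYP-D3(BJ)/def2-SVP in the gas phase stands at 27.2 kcal/mol above the minimum at the reactant end of the path; Si5-C1 is 1.90 Å long (bond order 0.74), Si5-C4 is 2.74 Å long (0.07).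

From the point at 98% of that stretch the energy has 21.0 kcal/mol yet to fall to the minimum at the product end of the path. The calculation gives a reaction energy of 6.2 kcal/mol between the minima at the two ends of the path, in electronic energy at B3LYP-D3(BJ)/def2-SVP in the gas phase.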